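How much does the barrier of this ring closure depend on the level of theory I pick?

Let us begin with the groups on the reacting atoms, as drawn in `C[C:6](/[CH:2]=[N:3]/Cc1ccccc1)=[N+:5]=[N-:7]>>C[c:6]1[cH:2][n:3](Cc2ccccc2)[n:7][n:5]1`. C6 carries a methyl group, the diazo unit N5 and N7, and C2. C2 carries one hydrogen and a double bond to N3, and N3 carries the benzyl group. On the left, N5 has a formal positive charge and N7 a formal negative charge. On the right, neither charge remains, and the methyl group, the hydrogen and the benzyl group all stay on their atoms.

As drawn, from left to right, this step is a ring closure of an alpha-diazoimine to a 1,2,3-triazole.

Read the two sides against each other and you can find the one new bond: N3-N7 forms. The chain closes on itself, and the product has a five-membered ring of two carbons and three nitrogens. N3-C2, C2-C6 and N5-N7 all remain in place as bonds of that ring.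

The saddle point and the minima on both sides were optimised at B3LYP-D3(BJ)/def2-SVP, and every other level here is a single point on those geometries. Three questions are open. How high is the barrier on these geometries? What does each of the other levels give? And by how much does each one differ from the geometry's own level?

One convention comes ahead of any number: what follows is electronic energy at B3LYP-D3(BJ)/def2-SVP in the gas phase wherever nothing else is named, with each barrier counted from the reactant at its lowest located minimum. For the closure of N3-N7, the calculation arrives at a barrier of 9.5 kcal/mol in electronic energy above the reactant at its lowest located minimum at B3LYP-D3(BJ)/def2-SVP in the gas phase. A first single point yields a barrier of 9.9 kcal/mol in electronic energy above the reactant at its lowest located minimum at ωB97X-D/def2-SVP//B3LYP-D3(BJ)/def2-SVP in the gas phase. A second one gives a barrier of 10.8 kcal/mol in electronic energy above the reactant at its lowest located minimum at ωB97X-D/def2-TZVP//B3LYP-D3(BJ)/def2-SVP in the gas phase. The third comes to a barrier of 10.2 kcal/mol in electronic energy above the reactant at its lowest located minimum at ωB97M-V/def2-TZVP//B3LYP-D3(BJ)/def2-SVP in the gas phase.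

What about the two ends of the step? Between them stands a reaction energy of -23.5 kcal/mol in electronic energy between the separate, relaxed molecules of the two sides at B3LYP-D3(BJ)/def2-SVP in the gas phase. The first single point yields a reaction energy of -30.2 kcal/mol in electronic energy between the separate, relaxed molecules of the two sides at ωB97X-D/def2-SVP//B3LYP-D3(BJ)/def2-SVP in the gas phase. The second gives a reaction energy of -28.1 kcal/mol in electronic energy between the separate, relaxed molecules of the two sides at ωB97X-D/def2-TZVP//B3LYP-D3(BJ)/def2-SVP in the gas phase. The third comes to a reaction energy of -29.0 kcal/mol in electronic energy between the separate, relaxed molecules of the two sides at ωB97M-V/def2-TZVP//B3LYP-D3(BJ)/def2-SVP in the gas phase.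

Now set each barrier beside the one from the geometry's own level, in the same order. For the first pair, going from B3LYP-D3(BJ)/def2-SVP to ωB97X-D/def2-SVP//B3LYP-D3(BJ)/def2-SVP, in electronic energy in the gas phase, moves the barrier, counted from the reactant at its lowest located minimum, by 0.4 kcal/mol, which counts as about the same. For the second, going from B3LYP-D3(BJ)/def2-SVP to ωB97X-D/def2-TZVP//B3LYP-D3(BJ)/def2-SVP, in electronic energy in the gas phase, raises the barrier, counted from the reactant at its lowest located minimum, by 1.3 kcal/mol. For the third, going from B3LYP-D3(BJ)/def2-SVP to ωB97M-V/def2-TZVP//B3LYP-D3(BJ)/def2-SVP, in electronic energy in the gas phase, moves the barrier, counted from the reactant at its lowest located minimum, by 0.7 kcal/mol, which counts as about the same.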